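In `COC(=O)[c:6]1o[cH:8][cH:9][cH:1]1` the ester group sits on C6, a ring carbon bonded to the ring oxygen, and C8, the other carbon on that oxygen, bears a hydrogen. In `CCC[CH:2]=[O:4]` the propyl group sits on C2, the carbonyl carbon, whose oxygen is O4. As drawn, the two molecules give `CCC[C@@H:2]1[C@@H:8]2O[C@@:6](C(=O)OC)([CH:1]=[CH:9]2)[O:4]1`.

The step drawn here, read from left to right, is a hetero-Diels-Alder reaction of a diene with a heterodienophile.

Two bonds form, C8-C2 and C6-O4. C9-C1 rises to a double bond, while C8-C9, C1-C6 and C2-O4 each drop to a single bond. The reacting atoms form a ring of six atoms at the transition state, and that transition state is exo, with propyl as the reference group.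

How high does this saddle point stand? And what becomes of that height as the kind of energy changes, with the structure of the saddle point staying the same? Throughout, unless the sentence names something else, read every energy as electronic energy at ωB97M-V/def2-TZVP on geometries from B3LYP-D3(BJ)/def2-SVP in the gas phase and every barrier as measured from the separated molecules. For the bare electronic energy, the calculation arrives at a barrier that comes to 28.4 kcal/mol above the separated molecules, in electronic energy at ωB97M-V/def2-TZVP//B3LYP-D3(BJ)/def2-SVP in the gas phase. Zero-point energy comes next, and the saddle point then stands at a barrier that comes to 30.1 kcal/mol above the separated molecules, in electronic energy with zero-point energy at ωB97M-V/def2-TZVP//B3LYP-D3(BJ)/def2-SVP in the gas phase. The step to enthalpy brings a barrier that comes to 29.3 kcal/mol above the separated molecules, in enthalpy at ωB97M-V/def2-TZVP//B3LYP-D3(BJ)/def2-SVP in the gas phase.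

The free energy of activation is the difference in Gibbs free energy between the transition state and the starting molecules in their chosen standard state.

With the harmonic treatment, the computed value is a barrier that comes to 43.5 kcal/mol above the separated molecules, in free energy (harmonic, 1 atm) at ωB97M-V/def2-TZVP//B3LYP-D3(BJ)/def2-SVP in the gas phase. Treating the low modes separately yields a barrier that comes to 44.1 kcal/mol above the separated molecules, in free energy (low modes after Grimme, 1 atm) at ωB97M-V/def2-TZVP//B3LYP-D3(BJ)/def2-SVP in the gas phase. The standard state remains as a further choice, and for the harmonic treatment it yields a barrier that comes to 41.6 kcal/mol above the separated molecules, in free energy (harmonic, 1 M) at ωB97M-V/def2-TZVP//B3LYP-D3(BJ)/def2-SVP in the gas phase. For the low modes after Grimme, the same choice yields a barrier that comes to 42.2 kcal/mol above the separated molecules, in free energy (low modes after Grimme, 1 M) at ωB97M-V/def2-TZVP//B3LYP-D3(BJ)/def2-SVP in the gas phase.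

Where does the step lead? The path has a reaction energy that comes to 17.9 kcal/mol between the minima at the two ends of the path, in electronic energy at B3LYP-D3(BJ)/def2-SVP in the gas phase. It also has a reaction energy that comes to 9.6 kcal/mol between the minima at the two ends of the path, in electronic energy at ωB97M-V/def2-TZVP//B3LYP-D3(BJ)/def2-SVP in the gas phase.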